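In `COC(=O)[C:2]1=[C:3](C(F)F)[C@@H:7]2[CH:1]=[CH:6][C@H:10]1[CH2:11][CH2:8]2>>COC(=O)[c:2]1[c:3](C(F)F)[cH:7][cH:1][cH:6][cH:10]1.[CH2:11]=[CH2:8]`, the methyl ester group sits on C2 and the difluoromethyl group on C3, and these two atoms share a carbon-carbon double bond. C2 is bonded to the bridgehead C10, and C3 to the bridgehead C7. The step drawn here, read from left to right, is a retro-Diels-Alder loss of an alkene from a bicyclooctadiene to an arene.

The reactant, `COC(=O)[C:2]1=[C:3](C(F)F)[C@@H:7]2[CH:1]=[CH:6][C@H:10]1[CH2:11][CH2:8]2`, has three two-carbon bridges linking C7 and C10. The first bridge is the substituted alkene unit C3-C2. The second is the alkene unit C6-C1, whose two carbons each bear one hydrogen. The third is the saturated unit C11-C8, made of two methylene groups. Each bridgehead bears one hydrogen and no other substituent. Any two bridges, with the bridgeheads, make a six-membered ring, which gives three such rings in the drawn bicycle. The carbonyl carbon of the ester and the carbon of the difluoromethyl group are bonded directly to the substituted alkene unit, and their bonds stand outside the list of changes.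

Two carbon-carbon single bonds break: C7-C8 and C10-C11. These are the two links between the saturated bridge and the bridgeheads. C11-C8 rises to a double bond. That unit departs as ethene, `C=C`. C7-C3, C7-C1, C2-C10 and C10-C6 gain double-bond character, while C3-C2 and C6-C1, drawn double in the reactant, give up part of theirs. New in `COC(=O)[c:2]1[cH:10][cH:6][cH:1][cH:7][c:3]1C(F)F` is a benzene ring made of C2, C3, C7, C1, C6 and C10, which carries the ester and the difluoromethyl group on neighbouring ring atoms and one hydrogen on each of the other four.

Geometries from B3LYP-D3(BJ)/def2-SVP; on them electronic energies in the gas phase, barriers from the reactant at its lowest located minimum. Between B3LYP-D3(BJ)/def2-SVP and ωB97M-V/def2-TZVP this step's barrier moves by +6.7 kcal/mol: from 29.7 kcal/mol to 36.4 kcal/mol. In its class, 112 steps computed alike, the same change comes to +6.6 kcal/mol in the median and to between +5.8 kcal/mol and +7.9 kcal/mol in eight of ten: this step lies inside that span. Add the class's median to a barrier at B3LYP-D3(BJ)/def2-SVP: in eight of ten or more of these steps the sum lay within 1.3 kcal/mol of the barrier at ωB97M-V/def2-TZVP; on a next step of the class allow for as much. For this step too the sum came within the allowance: 36.3 kcal/mol, 0.1 kcal/mol from its barrier at ωB97M-V/def2-TZVP; taken as it is, the barrier at B3LYP-D3(BJ)/def2-SVP misses that at ωB97M-V/def2-TZVP by 6.7 kcal/mol; this step is one of the 112 steps counted.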